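A: On seeing `CO[C:5]([O:4][C@H:1](C(C)C)[CH:2]=[CH2:6])=[CH2:7]` beside `CO[C:5](=[O:4])[CH2:7][CH2:6]/[CH:2]=[CH:1]/C(C)C`, the forecaster thought of a single sigmatropic shift through a chair of six atoms.

B: What can be read off the drawing alone?

A: O4 links C5 to C1. C5 carries a methoxy group and the methylene end C7. C1 carries an isopropyl group and the vinyl unit made of C2 and C6. On the product side C7-C6 is a new bond and O4-C1 is lost.

B: And the rest of the ring?

A: C5-O4 rises to a double bond, the ester carbonyl. C1-C2 rises to a double bond as well. C7-C5 drops to a single bond. C2-C6 drops to a single bond.

B: How did the forecaster get from there to a position on the path?

A: The forecaster reasoned that a strong carbonyl would replace a weak single bond to oxygen. It reasoned that the driving force should therefore be large. A step with such a driving force should, in the forecaster's view, have an early transition state.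

B: And the height of the climb?

A: The forecaster argued that the methoxy group would feed electron density into the growing carbonyl. It expected this to ease the barrier compared with a bare allyl vinyl ether. It also thought that a secondary C1 should let go of oxygen more readily.

B: So which lengths did it picture?

A: The forecaster pictured a forming carbon-carbon contact that would still be long. It expected the carbon-oxygen bond to be clearly stretched.

B: Then to the optimised saddle point. Where does the new contact stand?

A: The geometry has a C7-C6 distance of 2.51 Å at the transition state. The forecast of 2.25 Å for C7-C6 is 0.26 Å shorter than the calculated value.

B: What about the bond to oxygen?

A: It starts with an O4-C1 distance of 1.45 Å at the reactant end of the path, and the saddle point shows an O4-C1 distance of 1.88 Å at the transition state. On this length, the forecast of 2.05 Å for O4-C1 is 0.17 Å longer than the calculated value.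

B: Lengths are one gauge. How far have the bonds changed electronically?

A: A convention comes in here: the charges are IAO charges and the bond orders are of Wiberg's kind, in the IAO basis, at B3LYP-D3(BJ)/def2-SVP. By that count C7-C6 has covered 24% of the way to its product bond order at the transition state, and O4-C1 has covered 48% of the way to its product bond order.

B: And averaged over the two?

A: The two forming and breaking bonds have made 36% of their change in bond order on average. As to where the saddle point lies, the blind forecast that the transition state would be early holds: this is an early transition state.

B: That leaves the energy. By which convention?

A: Throughout, energies are given in electronic energy at ωB97M-V/def2-TZVP//B3LYP-D3(BJ)/def2-SVP in the gas phase, unless something else is named, and a barrier is counted from the reactant at its lowest located minimum. The calculation finds a barrier of 23.5 kcal/mol in electronic energy above the reactant at its lowest located minimum at ωB97M-V/def2-TZVP//B3LYP-D3(BJ)/def2-SVP in the gas phase.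

B: How does that compare?

A: The blind forecast of 24.0 kcal/mol for the barrier in electronic energy above the reactant at its lowest located minimum at ωB97M-V/def2-TZVP//B3LYP-D3(BJ)/def2-SVP in the gas phase lies 0.5 kcal/mol over the calculated value and counts as a hit.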